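Which groups sit on the reacting atoms of the step `C[Se@:4](=[O:7])[CH:1]1CC(CC#N)(CC#N)[CH2:2]1>>C[Se:4][OH:7].N#CCC1(CC#N)C[CH:1]=[CH:2]1`?

The step drawn here, read from left to right, is a selenoxide syn elimination.

The reactant `C[Se@:4](=[O:7])[CH:1]1CC(CC#N)(CC#N)[CH2:2]1` is built on a cyclobutane ring. C1 bears one hydrogen and Se4, and Se4 carries a methyl group and a double bond to O7. C2, a ring neighbour of C1, is a methylene carbon with H2 as one of its two hydrogens. The ring carbon next to C2 bears two cyanomethyl groups, and a ring methylene joins that carbon to C1.

Which bonds change? H2 passes from C2 to O7: H2-C2 breaks and H2-O7 forms. C1-Se4 breaks in the same step, which takes the selenium group off the ring.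

What is new in the products? The selenium fragment leaves as `C[Se:4][OH:7]`, with Se4 bonded to the methyl group and to O7, and O7 now bearing the former H2; Se4-O7 drops to a single bond. In the ring product `N#CCC1(CC#N)[CH:2]=[CH:1]C1`, C2-C1 rises to a double bond, and C1 and C2 each bear one hydrogen.

Barriers from the reactant at its lowest located minimum, in electronic energy, in the gas phase, on geometries optimised at B3LYP-D3(BJ)/def2-SVP. +1.2 kcal/mol: by so much this step's barrier moves from B3LYP/def2-SVP, 21.9 kcal/mol, to B3LYP-D3(BJ)/def2-SVP, 23.1 kcal/mol. Computed alike, 151 steps of its class show a median move of +0.8 kcal/mol; eight of ten are found in the span from +0.1 kcal/mol to +1.9 kcal/mol: this step lies inside that span. A median move of +0.8 kcal/mol is less than the scatter around it: the allowance counts for more than the median; on a next step computed alike the B3LYP/def2-SVP barrier and the class's median together estimate the barrier that B3LYP-D3(BJ)/def2-SVP would give, allowance 1.1 kcal/mol: eight of ten or more of the steps counted came within the allowance. With nothing added this step's barriers at B3LYP/def2-SVP and at B3LYP-D3(BJ)/def2-SVP lie 1.2 kcal/mol apart; after the median is added the sum, 22.7 kcal/mol, stands 0.4 kcal/mol away, within the allowance. None of the 151 steps counted is this step.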